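Let us put the difluoromethyl member on the board: `FC(F)[C:4]#[N+:6][S-:9].C[C:5](C)=[CH:7]C1CC1>>C[C:5]1(C)[C:4](C(F)F)=[N:6][S:9][C@@H:7]1C1CC1`. The three-atom unit runs C4, N6, S9, with a formal positive charge on N6 and a formal negative charge on S9. The difluoromethyl group sits directly on C4. On the alkene, C5 carries two methyl groups, and C7 carries a hydrogen and a cyclopropyl ring. C4-C5 forms and S9-C7 forms. The product, `CC1(C)C(C(F)F)=NS[C@@H]1C1CC1`, holds a five-membered ring.

Our one change stands on C4 itself, an atom that takes on a new bond. The hydrogen member starts from `C#[N+][S-]`, with a hydrogen atom on that carbon, and the alkene `CC(C)=CC1CC1` stays as drawn.

What would we say from the structures alone? The forecaster reasoned that an alkene with only alkyl groups and a cyclopropyl ring is an electron-rich partner. It reasoned that the filled orbital of the alkene and the empty orbital of the dipole should control the barrier. The two fluorines were expected to pull that empty orbital down and so strengthen the interaction. The forecaster also thought that the two methyl groups on C5 would press on a difluoromethyl group at C4 harder than on a hydrogen. The forecaster concluded that the methyl groups would cancel only part of the electronic gain, and that the difluoromethyl member would have the lower barrier.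

For the energies, the level is ωB97M-V/def2-TZVP//B3LYP-D3(BJ)/def2-SVP in the gas phase and the energies are given in electronic energy, unless something else is named; a barrier is counted from the separated molecules. The blind forecast that the difluoromethyl member would have the lower barrier holds: the barrier in electronic energy above the separated molecules at ωB97M-V/def2-TZVP//B3LYP-D3(BJ)/def2-SVP in the gas phase for the hydrogen member, 11.9 kcal/mol, is higher than that for the difluoromethyl member, 8.8 kcal/mol. Now the size of the gap. The blind forecast of 1.5 kcal/mol for the gap by which the difluoromethyl member would lie below the other, both barriers taken in electronic energy above the separated molecules at ωB97M-V/def2-TZVP//B3LYP-D3(BJ)/def2-SVP in the gas phase, came out 1.6 kcal/mol too small, which counts as a hit. Member against member, the barrier in electronic energy above the separated molecules at ωB97M-V/def2-TZVP//B3LYP-D3(BJ)/def2-SVP in the gas phase of the difluoromethyl member lies 3.1 kcal/mol below that of the hydrogen member.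

Let us move on to the transition states. The varied group stands on C4. The bond to ask about next is C4-C5. In the optimised structures, C4-C5 at the transition state of the hydrogen member, 2.16 Å, is shorter than that bond at the transition state of the difluoromethyl member, 2.22 Å. A word on convention: bond orders are Wiberg bond orders in the IAO basis, at B3LYP-D3(BJ)/def2-SVP. The two members are about the same in the S9-C7 distance, the mean share of their change in bond order that the two forming bonds have made and the synchronicity, all at the transition state. For the position on the path, the transition state is early in both members.

Where does the step end? The reaction energy in electronic energy between the separate, relaxed molecules of the two sides at ωB97M-V/def2-TZVP//B3LYP-D3(BJ)/def2-SVP in the gas phase for the difluoromethyl member, -60.6 kcal/mol, is lower than that for the hydrogen member, -52.1 kcal/mol.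

We close with the barriers at the level of the geometries: the barrier in electronic energy above the separated molecules at B3LYP-D3(BJ)/def2-SVP in the gas phase for the hydrogen member, 6.5 kcal/mol, is higher than that for the difluoromethyl member, 1.7 kcal/mol.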